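On seeing the structures the forecaster thought of each ketene as having a nucleophilic terminal carbon and an electrophilic central carbon. As drawn, from left to right, this step is a [2+2] cycloaddition of two ketenes to a cyclobutane-1,3-dione. Here partner A is `O=[C:7]=[CH:9]Br`, which bears C7 and C9, and partner B is `O=[C:4]=[CH:1]C(F)(F)F`, which bears C1 and C4. The drawn structures fix the connectivity and nothing beyond it. Two bonds form: C9-C4 joins the terminal carbon of partner A to the central carbon of partner B, and C7-C1 joins the central carbon of partner A to the terminal carbon of partner B. C9-C7 and C1-C4 each drop to a single bond. Bromine stands on C9 and the trifluoromethyl group on C1, while C7 and C4 each keep their oxygen. The ring of the product has four carbon atoms, with its two carbonyl groups across from each other.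

The forecaster expected the first contact to be a nucleophilic attack by one terminus on the central carbon of the other ketene. It reasoned that the trifluoromethyl group should make C4 a better electrophile and C1 a poorer nucleophile. The forecaster judged that the lone pairs of bromine would keep C9 the better nucleophilic terminus of the pair. The forecaster expected C9-C4 to be far advanced at the transition state. C7-C1 should lag well behind, since it would need the weak nucleophile C1 to reach the less electrophilic C7. The forecaster argued that two electron-poor ketenes should repel each other. It reasoned that both partners should also pay for the loss of their cumulene stabilisation. The forecaster concluded that the barrier from the complex should exceed that of an unsubstituted pair. The forecaster pictured the transition state as central along the path, with one bond largely made and the other only beginning.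

The discussion can now take the questions one at a time, beginning with the geometry of the saddle point. The optimised structure has a C9-C4 distance of 1.77 Å at the transition state. The forecast of 1.85 Å for C9-C4 was 0.08 Å too long, which counts as a hit. For the other forming bond the same structure has a C7-C1 distance of 2.70 Å. The forecast of 2.55 Å for C7-C1 was 0.15 Å too short, which counts as a hit. The product end of the path supplies the scale for both distances, with a C9-C4 distance of 1.54 Å at the product end of the path and a C7-C1 distance of 1.55 Å.

Distances alone leave open how much bonding is present at the saddle point. Charges are IAO charges and bond orders are Wiberg bond orders in the IAO basis, at B3LYP-D3(BJ)/def2-SVP. In these terms the calculation has C9-C4 with a bond order of 0.59 at the transition state and C7-C1 with a bond order of 0.14. The two bonds inherited from the ketenes appear as C9-C7 with a bond order of 1.27 and C1-C4 with a bond order of 1.40. C9-C4 has covered 63% of the way to its product bond order, and C7-C1 has covered 15% of the way to its product bond order. On average the two forming bonds stand at 39% of their change in bond order, and the path has a synchronicity of 0.38 at the transition state. The blind forecast that the transition state would be central does not hold: this is an early transition state.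

The charges on the two atoms of the forming bond C9-C4 can be read at both places on the path. C9 carries a charge of -0.43 e on C9 at the reactant end of the path, and then a charge of -0.30 e on C9 at the transition state. C4 carries a charge of 0.47 e on C4 at the reactant end of the path, and then a charge of 0.35 e on C4 at the transition state.

The remaining question is what the passage costs. For the energies, what follows is electronic energy with zero-point energy at ωB97M-V/def2-TZVP on geometries from B3LYP-D3(BJ)/def2-SVP in the gas phase wherever nothing else is named, with each barrier counted from the complex of the two partners. The price of reshaping each molecule is the natural place to start: the electronic distortion energy of partner B at B3LYP-D3(BJ)/def2-SVP in the gas phase, 25.2 kcal/mol, is larger than that of partner A, 8.7 kcal/mol. The balance of that price with the attraction between the distorted molecules is exact in the calculation: the 8.7 kcal/mol of electronic energy to distort partner A, the 25.2 kcal/mol of electronic energy to distort partner B and the electronic interaction energy of -21.1 kcal/mol between them add up to the barrier of 12.8 kcal/mol in electronic energy above the separated molecules at B3LYP-D3(BJ)/def2-SVP in the gas phase. Between the two ends of the step the calculation places a -19.8 kcal/mol reaction energy in electronic energy with zero-point energy between the minima at the two ends of the path at ωB97M-V/def2-TZVP//B3LYP-D3(BJ)/def2-SVP in the gas phase. The climb from the complex comes out as a barrier of 21.4 kcal/mol in electronic energy with zero-point energy above the complex of the two partners at ωB97M-V/def2-TZVP//B3LYP-D3(BJ)/def2-SVP in the gas phase. The blind forecast of 28.0 kcal/mol for the barrier in electronic energy with zero-point energy above the complex of the two partners at ωB97M-V/def2-TZVP//B3LYP-D3(BJ)/def2-SVP in the gas phase was 6.6 kcal/mol too high.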